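Which bonds have to be made and broken in `CC[C:5]1=[CH:6][C:8](=[O:4])[C:3](=[O:10])[O:7]1>>CC[C:5]([CH:6]=[C:8]=[O:4])=[O:7].[C-:3]#[O+:10]`? O7-C3 and C3-C8 break, and the drawing holds no bond that forms between atoms previously unconnected. Every other change at the reacting atoms is a change of bond order.

What does the reactant offer? `CC[C:5]1=[CH:6][C:8](=[O:4])[C:3](=[O:10])[O:7]1` is a five-membered ring of C3, C5, C6, C8 and O7, with an ethyl group on C5 and a hydrogen on C6. C6-C5 is the carbon-carbon double bond of the ring. C8 carries O4 and C3 carries O10, so the ring holds two neighbouring carbonyl groups, joined by C3-C8. O7 bridges C3 and C5, which makes C3, O7 and O10 a ring ester group.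

What leaves the ring? Both broken bonds are ring bonds at C3, so C3 keeps O10 alone. The pair departs as carbon monoxide, `[C-:3]#[O+:10]`, and C3-O10 rises to a triple bond. This is the one place where the drawing shows formal charges: minus on C3 and plus on O10, with the molecule neutral overall.

What becomes of the remaining atoms? They form the open chain `CC[C:5](=[O:7])[CH:6]=[C:8]=[O:4]`, which holds five of the six carbons of the reactant. O7 now has C5 as its one partner, and O7-C5 rises to a double bond, giving a ketone carbonyl that carries the ethyl group. C6-C5 drops to a single bond. C8-C6 rises to a double bond. C8-O4 is drawn double on both sides of the arrow, so C8 bears two double bonds and the chain ends in a ketene unit. C6 keeps its hydrogen, and the ethyl group is drawn unchanged.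

One molecule thus gives two, and all of these changes belong to the same step, with one saddle point between `CCC1=CC(=O)C(=O)O1` and the two products. What does passing that saddle point cost?

No structure was relaxed in a solvent: each number there rests on single points at the gas-phase geometries and is set against the gas phase; energies are electronic, at B3LYP-D3(BJ)/def2-SVP, the barrier counted from the minimum at the reactant end of the path; 0.5 kcal/mol or less counts as about the same.

For the departure of C3 and O10 from the ring, the calculation finds a barrier of 27.0 kcal/mol in the gas phase.

Acetonitrile raises the barrier by 3.3 kcal/mol in the conductor-like model and raises it by 4.5 kcal/mol in SMD.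

Toluene raises the barrier by 1.8 kcal/mol in the conductor-like model and raises it by 2.8 kcal/mol in SMD.

Of the two solvents in the conductor-like model, acetonitrile gives the higher barrier, by 1.5 kcal/mol.

By charge is meant the IAO charge.

As drawn, the labelled atoms are the ring atoms C3, C5, C6, C8 and O7 and the carbonyl oxygens O4 and O10; at them O7-C3 and C3-C8 break, O7-C5 and C8-C6 each rise to a double bond, C3-O10 rises to a triple bond and C6-C5 drops to a single bond.

At the transition state the labelled atoms bear about as much charge, signs aside, as at the reactant end of the path.

Take 100 steps computed alike whose labelled atoms bear about as much charge, signs aside, at the transition state: acetonitrile in the conductor-like model lowers the barrier in 48 of them, leaves it about the same in 35 and raises it in 17; this step is among the 17 with the higher barrier; in SMD acetonitrile raises this step's barrier.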